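Notes to self on `C/[CH:5]=[CH:2]\[CH:4]=[CH2:9].COC(=O)[CH:1]=[CH2:7]>>COC(=O)[C@H:1]1[CH2:9][CH:4]=[CH:2][C@H:5](C)[CH2:7]1`. Start from what hangs on the reacting atoms. In the diene `C/[CH:5]=[CH:2]\[CH:4]=[CH2:9]`, C5 carries a methyl group and C9 is an unsubstituted methylene end; C2 and C4 are the inner carbons. In the alkene `COC(=O)[CH:1]=[CH2:7]`, C1 bears the methyl ester group and C7 is the methylene end.

Bond bookkeeping from the drawings. C9-C1 forms and C5-C7 forms. C4-C2 rises to a double bond. C9-C4 drops to a single bond, C2-C5 drops to a single bond, and C1-C7 drops to a single bond. The product `COC(=O)[C@H:1]1[CH2:9][CH:4]=[CH:2][C@H:5](C)[CH2:7]1` is a cyclohexene with the methyl and the ester group on two ring carbons that have C7 between them.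

At the saddle point the reacting atoms form a ring of six atoms; the diene is s-cis and the approach is endo. The saddle point and the minima on both sides were optimised at B3LYP-D3(BJ)/def2-SVP in the gas phase. The other levels are single points on those geometries.

Questions to keep in view: how high is the barrier at the geometry's own level, and by how much does the number differ at each of the other two levels?

Convention, once: unless something else is named, an energy here is an electronic energy at B3LYP-D3(BJ)/def2-SVP in the gas phase, and a barrier is counted from the separated molecules.

Shifts before absolute values. For the second level, going from B3LYP-D3(BJ)/def2-SVP to B3LYP-D3(BJ)/def2-TZVP//B3LYP-D3(BJ)/def2-SVP, in electronic energy in the gas phase, raises the barrier, counted from the separated molecules, by 3.8 kcal/mol. For the third level, going from B3LYP-D3(BJ)/def2-SVP to ωB97M-V/def2-TZVP//B3LYP-D3(BJ)/def2-SVP, in electronic energy in the gas phase, raises the barrier, counted from the separated molecules, by 6.6 kcal/mol.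

Now the barriers themselves, in the same order of levels: on the geometries optimised at B3LYP-D3(BJ)/def2-SVP, the saddle point's and those of the minima on both sides, the barrier in electronic energy above the separated molecules in the gas phase comes to 15.6 kcal/mol at B3LYP-D3(BJ)/def2-SVP, 19.4 kcal/mol at B3LYP-D3(BJ)/def2-TZVP and 22.1 kcal/mol at ωB97M-V/def2-TZVP.

Reaction energies get their own paragraph. For ring formation the calculation has a -44.9 kcal/mol reaction energy in electronic energy between the separate, relaxed molecules of the two sides at B3LYP-D3(BJ)/def2-SVP in the gas phase. Next in the order stands a -36.8 kcal/mol reaction energy in electronic energy between the separate, relaxed molecules of the two sides at B3LYP-D3(BJ)/def2-TZVP//B3LYP-D3(BJ)/def2-SVP in the gas phase. The third entry is a -46.2 kcal/mol reaction energy in electronic energy between the separate, relaxed molecules of the two sides at ωB97M-V/def2-TZVP//B3LYP-D3(BJ)/def2-SVP in the gas phase.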